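In `C[N:5](N)[CH:2](C)[CH:8](N)[OH:7]>>C[N:5](N)[CH:8](N)[CH:2](C)[OH:7]`, the bonds C8-N5 and C2-O7 have to be made, and the bonds C8-O7 and C2-N5 have to be broken. In this step, as in every member of its class, a carbon-nitrogen bond forms, a carbon-oxygen bond forms, a carbon-nitrogen bond breaks and a carbon-oxygen bond breaks; the members are steps that start from one molecule, all from two public data sets and recomputed here. Membership goes by the changing bonds and by which of them share an atom, not by what else the molecule bears; the largest member has 9 non-hydrogen atoms. The reactant `C[CH:2]([CH:8](N)[OH:7])[N:5](C)N` is a neutral open-chain molecule built on two bonded carbon atoms, C2 and C8, each of which bears one hydrogen. C2 carries a methyl group and the nitrogen N5. N5 is a tertiary nitrogen: beside C2 it bears a methyl group of its own and an amino group, and no hydrogen. C8 carries an amino group and the hydroxyl oxygen O7, so one carbon holds both a nitrogen and an oxygen. O7 bears one hydrogen and is bonded to no other carbon. All bonds as drawn are single bonds. The four reacting atoms are C2, N5, C8 and O7: at the saddle point they form a ring of four atoms, whose four sides are the two bonds that form and the two that break. The product `C[CH:2]([OH:7])[CH:8](N)[N:5](C)N` has N5 on C8, which now bears N5 and the nitrogen of the amino group, and it has O7 on C2, which now bears the hydroxyl group beside its methyl group. In this class one molecule passes through the saddle point; its barriers here are measured from the minimum at the reactant end of the path, at B3LYP-D3(BJ)/def2-SVP, on that level's own geometries and harmonic frequencies, the gas ideal at 1 atm, 298.15 K. The Gibbs free energy of activation is the electronic barrier plus the changes in zero-point energy and thermal enthalpy, plus the entropy term, which is minus the temperature times the change in entropy. In electronic energy the barrier is 85.3 kcal/mol, in free energy 80.7 kcal/mol: this step's correction comes to -4.6 kcal/mol. Taken alone the entropy term amounts to -0.7 kcal/mol; with one molecule, translation is kept and rotation nearly so, and what changes is vibration. 104 steps counted for the class: a median correction of -4.1 kcal/mol, four in five between -5.5 kcal/mol and -2.4 kcal/mol; this step's correction lies inside that range. With 4.1 kcal/mol taken off, the electronic barrier met the barrier in free energy within 1.7 kcal/mol in at least four of five counted steps; the same serves for a further step of the class. On this step the rule predicts 81.2 kcal/mol, the calculation finds 80.7 kcal/mol, 0.5 kcal/mol away, inside the margin.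

How often such an estimate holds was counted on some computed cases of the class; for further cases it may hold less often.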